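With `CC/[CH:7]=[N+:2](/C)[CH2-:1].C/[CH:6]=[CH:8]/C(F)(F)F>>CC[C@H:7]1[N:2](C)[CH2:1][C@H:8](C(F)(F)F)[C@H:6]1C` on the board, the forecaster thought of what this step should gain: two new carbon-carbon bonds and none broken. As drawn, from left to right, this step is a 1,3-dipolar cycloaddition of an azomethine ylide to an alkene. Partner A is `[CH2-:1]/[N+:2](C)=[CH:7]\CC`, which bears C1, N2 and C7, and partner B is `C/[CH:6]=[CH:8]/C(F)(F)F`, which bears C6 and C8.

Let us read the drawing before we go on. C1 is a bare methylene end on N2. N2 carries a methyl group and the link to C7, and C7 bears the ethyl group. In partner B, C6 bears a methyl group and C8 bears the trifluoromethyl group. The drawing has C7-C6 and C1-C8 as the two new bonds, and a five-membered ring closes with N2 in it.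

Now we follow the forecaster from those structures. The forecaster reasoned that a strong release of energy should put the transition state early. It reasoned that C1 should attack ahead of C7 because C1 would carry the negative charge and no substituent. It also reasoned that C7 should lag as the more substituted and less nucleophilic end. The forecaster expected C1-C8 to be clearly the shorter forming bond at the saddle point. The forecaster reasoned that a reactive dipole should keep the climb down and that an alkene with one trifluoromethyl group and two substituted carbons should push it up again. From those two pulls the forecaster inferred one figure for the barrier and one for each forming bond.

Now we turn to the calculation, and before any energy goes on the board we fix our terms: the setting, unless another is named: electronic energy, ωB97M-V/def2-TZVP//B3LYP-D3(BJ)/def2-SVP, the gas phase, with a barrier measured from the separated molecules. We start with the two ends of the step, where the calculation has a reaction energy of -73.7 kcal/mol at ωB97M-V/def2-TZVP//B3LYP-D3(BJ)/def2-SVP in the gas phase, in electronic energy, between the separate, relaxed molecules of the two sides.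

How high is the pass between those ends? The first number we write down is a 2.8 kcal/mol barrier at ωB97M-V/def2-TZVP//B3LYP-D3(BJ)/def2-SVP in the gas phase, in electronic energy, above the complex of the two partners. The barrier we set out to place is a -1.2 kcal/mol barrier at ωB97M-V/def2-TZVP//B3LYP-D3(BJ)/def2-SVP in the gas phase, in electronic energy, above the separated molecules. The blind forecast of 13.0 kcal/mol for the barrier in electronic energy above the separated molecules at ωB97M-V/def2-TZVP//B3LYP-D3(BJ)/def2-SVP in the gas phase came out 14.2 kcal/mol too high. The minus sign means that the saddle point lies below the separated molecules, which first bind to a complex 4.0 kcal/mol below them.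

What does it cost each molecule to take up its shape at the saddle point? Here the electronic distortion energy of partner A at B3LYP-D3(BJ)/def2-SVP in the gas phase, 6.3 kcal/mol, is smaller than that of partner B, 7.4 kcal/mol. Against that cost we write an electronic interaction energy of -19.4 kcal/mol between the two distorted partners at the transition state at B3LYP-D3(BJ)/def2-SVP in the gas phase.

Let us look next at the frontier orbitals of the two molecules. Partner A offers the HOMO of partner A at -4.1 eV at B3LYP-D3(BJ)/def2-SVP, and partner B offers the LUMO of partner B at -0.5 eV at B3LYP-D3(BJ)/def2-SVP. Pairing the orbitals both ways, the gap from the HOMO of partner B to the LUMO of partner A at B3LYP-D3(BJ)/def2-SVP, 7.9 eV, is larger than the gap from the HOMO of partner A to the LUMO of partner B at B3LYP-D3(BJ)/def2-SVP, 3.6 eV.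

We can now go to the saddle point itself, and we want to be sure it is one. The optimised structure has a single imaginary frequency of 187i cm-1. On the side of the ethyl and methyl groups, we read a C7-C6 distance of 2.52 Å at the transition state. The forecast of 2.45 Å for C7-C6 came out 0.07 Å too short, which counts as a hit. On the side of the methylene end and the trifluoromethyl group, we read a C1-C8 distance of 2.60 Å. The forecast of 2.25 Å for C1-C8 came out 0.35 Å too short. Setting the two on the board side by side, C7-C6 at the transition state, 2.52 Å, is shorter than C1-C8, 2.60 Å. The forecast that C1-C8 would be clearly the shorter forming bond does not hold. For scale, the finished ring has a C7-C6 distance of 1.56 Å at the product end of the path and a C1-C8 distance of 1.56 Å.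

The last question is how far the electrons have moved along with the atoms. By bond order is meant the Wiberg bond order in the IAO basis, by charge the IAO charge, at B3LYP-D3(BJ)/def2-SVP. Across the gap between the molecules, partner A has given up 0.19 e of charge at the transition state, and partner B has taken up 0.19 e of charge at the transition state. In the new bonds we find a bond order of 0.23 for C7-C6 at the transition state and a bond order of 0.19 for C1-C8. In the bonds of the starting molecules we find a bond order of 1.64 for C6-C8, a bond order of 1.31 for C7-N2 and a bond order of 1.37 for C1-N2. Comparing the two new bonds, C7-C6 and C1-C8 are about equally far along at the transition state. Measured against the whole path, the two forming bonds have made 18% of their change in bond order on average at the transition state. The blind forecast that the transition state would be early holds: the transition state is early.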